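The two carbons of the ethylene bridge in `CS[C:6](=[S:7])[O:3][CH2:9][CH2:4]OC(C)=O` each carry one oxygen substituent: C4 bears an acetoxy group, and C9 bears O3, the oxygen of a xanthate ester. O3 is joined to C6, a thiocarbonyl carbon with S7 doubly bonded to it and a methylsulfanyl group on it. C4 also holds two hydrogens, of which H4 is the one that moves. The step as drawn is `CS[C:6](=[S:7])[O:3][CH2:9][CH2:4]OC(C)=O>>CS[C:6]([SH:7])=[O:3].CC(=O)O[CH:4]=[CH2:9]`. As drawn, from left to right, this step is a Chugaev elimination. On the product side stand two molecules. One is `[CH2:9]=[CH:4]OC(C)=O`, vinyl acetate, whose acetoxy group sits on C4, the carbon that now bears one hydrogen, with C9 as its methylene end. The other is `CS[C:6](=[O:3])[SH:7]`, a dithiocarbonate in which C6 carries O3 as its carbonyl oxygen, S7 as a thiol sulfur with the former H4 on it, and the methylsulfanyl group. H4-S7 forms, while H4-C4 and C9-O3 break. C4-C9 rises to a double bond, O3-C6 rises to a double bond, and C6-S7 drops to a single bond. The atoms H4, S7, C6, O3, C9 and C4 make up the ring of six atoms at the transition state. By reaction energy is meant the difference between the separate, relaxed molecules of the two sides; electronic energies in the gas phase are used throughout; the two levels differ in how the energy is computed, not in the structures: the geometries are those of B3LYP-D3(BJ)/def2-SVP. From B3LYP/def2-SVP to B3LYP-D3(BJ)/def2-SVP this step's reaction energy goes from 7.8 kcal/mol to 13.7 kcal/mol, a shift of +5.9 kcal/mol. For this class (148 counted steps), the median shift is +7.6 kcal/mol, with eight of ten between +5.4 kcal/mol and +10.0 kcal/mol; this step is among those counted and lies inside that span. With a further step of this class in hand, add 7.6 kcal/mol to its reaction energy at B3LYP/def2-SVP to estimate the one at B3LYP-D3(BJ)/def2-SVP, give or take 2.4 kcal/mol, that span's farthest reach from its median; the margin tells how well the one level can stand in for the other in this class, not how accurate either is. Worked on this step, 7.8 kcal/mol plus 7.6 kcal/mol makes 15.4 kcal/mol; at B3LYP-D3(BJ)/def2-SVP the calculation gives 13.7 kcal/mol, 1.7 kcal/mol away, inside the margin.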